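Which bonds change in the step `CO[C:6]1=[C:3](c2ccncc2)[CH2:2][S:7](=O)(=O)[CH2:5]1>>CO[C:6]([C:3](c1ccncc1)=[CH2:2])=[CH2:5].O=[S:7]=O`, and which molecules stand on its two sides?

The step drawn here, read from left to right, is a cheletropic loss of sulfur dioxide from a 3-sulfolene to a diene.

C2-S7 and C5-S7 are the two bonds that break, and no atom pair that was unbonded on the left becomes bonded on the right. What is new on the product side lies on connections already drawn: C2-C3 rises to a double bond, C6-C5 rises to a double bond, and C3-C6 drops to a single bond.

The reactant `CO[C:6]1=[C:3](c2ccncc2)[CH2:2][S:7](=O)(=O)[CH2:5]1` is a five-membered cyclic sulfone, its ring made of four carbons and one sulfur, with two oxo groups on the sulfur and one carbon-carbon double bond in the ring. The product side holds two molecules, the open-chain diene `[CH2:5]=[C:6](OC)[C:3](=[CH2:2])c1ccncc1` and sulfur dioxide `O=[S:7]=O`. The chain of the diene runs C2, C3, C6, C5, with a methylene group at each end. C2 and C5 are methylene carbons in the reactant as well, each joined to S7. With both of those bonds gone, S7 has no carbon neighbour left and is the sulfur of the sulfur dioxide. The two inner carbons carry the substituents: C6 bears a methoxy group, joined through its oxygen, and C3 bears a pyridine ring, joined through the ring carbon opposite the nitrogen. The ring of the reactant is unsymmetrical as a result: C2 is the methylene next to the pyridine-bearing carbon and C5 the one next to the methoxy-bearing carbon.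

The level is B3LYP-D3(BJ)/def2-SVP in the gas phase, for geometries and harmonic frequencies too; both reaction energies are taken between the separate, relaxed molecules of the two sides, the reactant side's energy being taken off the product side's; the class is one in which one molecule becomes two; 298.15 K, every species an ideal gas at 1 atm. A correction of -15.5 kcal/mol leads from this step's reaction energy of 6.8 kcal/mol in electronic energy to -8.7 kcal/mol in free energy. -12.8 kcal/mol is the entropy term by itself: splitting one molecule into two trades vibration for translation and rotation; the remaining -2.7 kcal/mol of the correction comes from zero-point energy and thermal enthalpy. Over all 8,144 computed steps in which one molecule becomes two, whatever their class, none larger than 24 non-hydrogen atoms, the corrections centre on a median of -15.1 kcal/mol, with four in five between -17.1 kcal/mol and -13.3 kcal/mol; so a step of no known class is estimated by its electronic reaction energy less 15.1 kcal/mol, with 2.0 kcal/mol as the margin. The margin is too narrow for some kinds of splitting, though, which take off about 18 kcal/mol. For the 493 steps counted in this class alone the correction has a median of -16.5 kcal/mol and spans -17.4 kcal/mol to -15.9 kcal/mol in four cases of five; this step's own correction lies over that range. With the class known, take 16.5 kcal/mol off a further step's electronic reaction energy to get the one in free energy, with a margin of 0.9 kcal/mol, as far as that range reaches from the median; it is the correction's spread that the margin measures: how accurate the reaction energy is at this level is another matter. Here the rule by the count of molecules yields -8.3 kcal/mol and the calculation -8.7 kcal/mol: a gap of 0.4 kcal/mol, inside that rule's margin of 2.0 kcal/mol. Worked with the class's median, 6.8 kcal/mol less 16.5 kcal/mol comes to -9.7 kcal/mol, 1.0 kcal/mol from the computed -8.7 kcal/mol, outside the class's margin of 0.9 kcal/mol; of the two the rule by the count of molecules lands nearer. On the same geometries the more reliable ωB97M-V/def2-TZVP gives this step an electronic reaction energy of +14.6 kcal/mol.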